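What has to be made and broken in `C[C:8](CC1CC1)([CH3:5])[N+:3](C)(C)[O-:7]>>C[C:8](CC1CC1)=[CH2:5].C[N:3](C)[OH:7]`? H5-O7 forms, while H5-C5 and C8-N3 break. A careful reader checks the atoms next. C8 carries a methyl group, a cyclopropylmethyl group, the methyl carbon C5 that holds H5, and N3. N3 bears two methyl groups and O7, with a formal positive charge on N3 and a formal negative charge on O7. C5-C8 rises to a double bond. The three-membered ring is drawn intact on both sides. The step drawn here, read from left to right, is a Cope elimination.

A barrier is always a barrier at some level, and a sceptic asks at which one. The saddle point and the minima on both sides were optimised at B3LYP-D3(BJ)/def2-SVP in gas phase, and every other level here is a single point on those geometries. Three questions stay open. How high is the barrier at the level of the geometry? What do the other two levels give on the same structures? How large is each shift? One convention comes before any energy: unless the sentence names something else, read every energy as electronic energy at B3LYP-D3(BJ)/def2-SVP in the gas phase and every barrier as measured from the reactant at its lowest located minimum.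

What does it cost to reach the saddle point, where H5 passes between C5 and O7? The calculation arrives at a 16.0 kcal/mol barrier at B3LYP-D3(BJ)/def2-SVP in the gas phase, in electronic energy, above the reactant at its lowest located minimum. What stands there with another basis set? The single points yield a 19.4 kcal/mol barrier at B3LYP-D3(BJ)/6-31G(d)//B3LYP-D3(BJ)/def2-SVP in the gas phase, in electronic energy, above the reactant at its lowest located minimum. And with the third basis set? This step then shows an 18.2 kcal/mol barrier at B3LYP-D3(BJ)/def2-TZVP//B3LYP-D3(BJ)/def2-SVP in the gas phase, in electronic energy, above the reactant at its lowest located minimum.

What of the two ends of the path, the reactant and the separated products? The geometry's own level places them at a 3.8 kcal/mol reaction energy at B3LYP-D3(BJ)/def2-SVP in the gas phase, in electronic energy, between the separate, relaxed molecules of the two sides. The second basis set brings a 7.1 kcal/mol reaction energy at B3LYP-D3(BJ)/6-31G(d)//B3LYP-D3(BJ)/def2-SVP in the gas phase, in electronic energy, between the separate, relaxed molecules of the two sides. The third brings a 0.4 kcal/mol reaction energy at B3LYP-D3(BJ)/def2-TZVP//B3LYP-D3(BJ)/def2-SVP in the gas phase, in electronic energy, between the separate, relaxed molecules of the two sides.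

How large is each shift of the barrier, taken in the same order of levels? In electronic energy in the gas phase, the change from B3LYP-D3(BJ)/def2-SVP to B3LYP-D3(BJ)/6-31G(d)//B3LYP-D3(BJ)/def2-SVP raises the barrier, counted from the reactant at its lowest located minimum, by 3.4 kcal/mol. For the remaining basis set, in electronic energy in the gas phase, the change from B3LYP-D3(BJ)/def2-SVP to B3LYP-D3(BJ)/def2-TZVP//B3LYP-D3(BJ)/def2-SVP raises the barrier, counted from the reactant at its lowest located minimum, by 2.2 kcal/mol. Outside that comparison, ωB97M-V/def2-TZVP, which benchmarks usually find more accurate, gives this step a barrier of 26.2 kcal/mol on the same geometries.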